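`C[S@+:6]([CH2:8][C:4](C1CCC1)=[CH2:5])[CH2-:2]`

The sulfur atom S6 of `C[S@+:6]([CH2:8][C:4](C1CCC1)=[CH2:5])[CH2-:2]` bears three carbon groups: a methyl group, the methylene carbon C2, drawn with the formal negative charge, and the methylene carbon C8. S6 itself has the formal positive charge and is drawn with a defined configuration. C8 is joined to C4, and C4 carries a cyclobutyl group, a ring of four carbon atoms, and a double bond to the terminal methylene carbon C5. The step as drawn is `C[S@+:6]([CH2:8][C:4](C1CCC1)=[CH2:5])[CH2-:2]>>C[S:6][CH2:2][CH2:5][C:4](C1CCC1)=[CH2:8]`. The step drawn here, read from left to right, is a [2,3]-sigmatropic rearrangement of an allylic sulfonium or ammonium ylide. C2 and C5 stand at the two ends of a chain of five atoms that runs through S6, C8 and C4. The new bond C5-C2 joins these ends. The C8-S6 bond breaks, C4-C8 rises to a double bond, and C5-C4 drops to a single bond. At the saddle point the reacting atoms S6, C2, C5, C4 and C8 form a ring of five atoms. The methyl group on S6 and the cyclobutyl group on C4 stay in place as drawn. The product `C[S:6][CH2:2][CH2:5][C:4](C1CCC1)=[CH2:8]` is a neutral thioether with no stereocentre: its new carbon-carbon single bond links C2 to C5, S6 bears no formal charge, and the new double bond places the terminal methylene carbon C8 on C4. Electronic energies in the gas phase, barriers from the reactant at its lowest located minimum; both levels on geometries from B3LYP-D3(BJ)/def2-SVP. From B3LYP-D3(BJ)/def2-SVP to ωB97M-V/def2-TZVP this step's barrier goes from 2.0 kcal/mol to 7.7 kcal/mol: by +5.7 kcal/mol. Among the 31 steps of its class computed alike the median move is +6.3 kcal/mol; between +4.0 kcal/mol and +8.8 kcal/mol lie eight of ten: this step lies inside that span. Add the class's median to a barrier at B3LYP-D3(BJ)/def2-SVP: in eight of ten or more of these steps the sum lay within 2.5 kcal/mol of the barrier at ωB97M-V/def2-TZVP; on a next step of the class allow for as much. For this step the sum is 8.3 kcal/mol and the barrier at ωB97M-V/def2-TZVP 7.7 kcal/mol: 0.6 kcal/mol apart, within the allowance; without the median added the miss is 5.7 kcal/mol; this step is itself among the 31 steps counted.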